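A: Look at `C[C:4]1=[C:9](c2ccncc2)[N:6](C)[C:8](=[O:5])[C:2]1=O>>C[C:4](/[C:9](c1ccncc1)=[N:6]/C)=[C:2]=O.[C-:8]#[O+:5]`. N6-C8 breaks and C8-C2 breaks, and nothing new forms between atoms that were apart. C8 leaves the ring with O5, and C8-O5 is drawn double on the left and triple on the right.

B: What happens to the atoms that stay?

A: N6-C9 rises to a double bond, C2-C4 rises to a double bond, and C4-C9 drops to a single bond. C2 keeps its own oxygen and ends up doubly bonded to that oxygen and to C4. N6 and C4 each keep their methyl group, and C9 keeps the pyridine ring.

B: So the drawn reactant, with its five-membered ring, comes apart into two molecules, `C/N=C(/C(C)=C=O)c1ccncc1` and `[C-]#[O+]`.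

A: The step drawn here, read from left to right, is a loss of carbon monoxide from a pyrrole-2,3-dione to an imidoylketene.

B: That leaves the open questions. How high is the saddle point? From which point does one count it? And how far does the number move when the level of theory changes and the geometries stay fixed?

A: One convention before any energy: what follows is electronic energy at ωB97M-V/def2-TZVP on geometries from B3LYP-D3(BJ)/def2-SVP in the gas phase wherever nothing else is named, with each barrier counted from the reactant at its lowest located minimum. On that count, the calculation finds a 47.3 kcal/mol barrier in electronic energy above the reactant at its lowest located minimum at ωB97M-V/def2-TZVP//B3LYP-D3(BJ)/def2-SVP in the gas phase.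

B: The left side holds one molecule, so there are no two partners to separate. What other starting point is there?

A: The path has a minimum at its reactant end, and that is a starting point of its own. Counted from it, the step has a 47.3 kcal/mol barrier in electronic energy above the minimum at the reactant end of the path at ωB97M-V/def2-TZVP//B3LYP-D3(BJ)/def2-SVP in the gas phase.

B: Now hold the geometries and change the level. What comes out?

A: On the geometries optimised at B3LYP-D3(BJ)/def2-SVP, the saddle point's and those of the minima on both sides, the barrier in electronic energy above the reactant at its lowest located minimum in the gas phase comes to 50.0 kcal/mol at B3LYP-D3(BJ)/def2-SVP, 49.5 kcal/mol at M06-2X/6-31G(d), 47.5 kcal/mol at M06-2X/def2-TZVP, 56.1 kcal/mol at ωB97X-D/def2-SVP and 47.3 kcal/mol at ωB97M-V/def2-TZVP.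

B: Take them one at a time, against the level that produced the geometries.

A: Going from B3LYP-D3(BJ)/def2-SVP to M06-2X/6-31G(d)//B3LYP-D3(BJ)/def2-SVP, in electronic energy in the gas phase, moves the barrier, counted from the reactant at its lowest located minimum, by 0.5 kcal/mol, which counts as about the same.

B: Next?

A: Going from B3LYP-D3(BJ)/def2-SVP to M06-2X/def2-TZVP//B3LYP-D3(BJ)/def2-SVP, in electronic energy in the gas phase, lowers the barrier, counted from the reactant at its lowest located minimum, by 2.4 kcal/mol.

B: And the third?

A: Going from B3LYP-D3(BJ)/def2-SVP to ωB97X-D/def2-SVP//B3LYP-D3(BJ)/def2-SVP, in electronic energy in the gas phase, raises the barrier, counted from the reactant at its lowest located minimum, by 6.1 kcal/mol.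

B: Where does the step lead?

A: The step has a reaction energy of 31.7 kcal/mol in electronic energy between the minima at the two ends of the path at ωB97M-V/def2-TZVP//B3LYP-D3(BJ)/def2-SVP in the gas phase. The path shows a reaction energy of 40.8 kcal/mol in electronic energy between the minima at the two ends of the path at B3LYP-D3(BJ)/def2-SVP in the gas phase.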